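`O=C(N/N=C(\C=C\c1ccccc1[O-:9])c1cc(O)ccc1O)Nc1ccc(Br)cc1.C=C[CH2:6][Br:3]`

O9 carries the formal negative charge of the substrate and sits on a benzene ring, and the neighbouring ring carbon bears an alkene chain. That chain runs to a carbon-nitrogen double bond, which also bears a second ring with two hydroxyl groups. C6 is a methylene carbon that holds Br3 and a vinyl group. The bromine on the far aryl ring of the substrate has no part in the change. The reaction as drawn is `O=C(N/N=C(\C=C\c1ccccc1[O-:9])c1cc(O)ccc1O)Nc1ccc(Br)cc1.C=C[CH2:6][Br:3]>>C=C[CH2:6][O:9]c1ccccc1/C=C/C(=N\NC(=O)Nc1ccc(Br)cc1)c1cc(O)ccc1O.[Br-:3]`. Two bonds change: O9-C6 forms and C6-Br3 breaks. In the product O9 is an ether oxygen, and Br3 stands alone as bromide, which now holds the negative charge. The step drawn here, read from left to right, is a displacement of halide from an alkyl halide by an aryloxide. How high is the barrier of this step, in which kind of energy is it quoted, and from which zero?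

Here, energies are given in electronic energy from OrbMol v2 in the gas phase and a barrier is counted from the separated molecules, unless something else is named. No DFT was run here: OrbMol v2 is a neural network potential fitted to ωB97M-V/def2-TZVPD data; only one starting conformer was followed. The step has a barrier that comes to 9.0 kcal/mol in electronic energy above the separated molecules.

The next kind of energy is free energy, and it brings in the treatment of low modes. After Grimme, the entropy of each vibration lies between that of a harmonic oscillator and that of a free rotor, nearer the rotor the softer the vibration, while zero-point energy and enthalpy stay harmonic. With this treatment the step has a barrier that comes to 23.4 kcal/mol in free energy (low modes after Grimme, 1 atm) above the separated molecules. Put as a shift, free energy (low modes after Grimme, 1 atm) in place of electronic energy raises the barrier, counted from the separated molecules, by 14.4 kcal/mol. The standard state is a further choice. With the other standard state the step has a barrier that comes to 21.5 kcal/mol in free energy (low modes after Grimme, 1 M) above the separated molecules, and free energy (low modes after Grimme, 1 M) in place of electronic energy raises the barrier, counted from the separated molecules, by 12.5 kcal/mol.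

What, then, is the zero? One saddle point can be referred to two zeros: the two molecules apart, or the two partners joined in one minimum. The second zero gives a barrier that comes to 19.6 kcal/mol in electronic energy above the complex of the two partners, and counted from the complex of the two partners the barrier in electronic energy is 10.6 kcal/mol higher than counted from the separated molecules. The same zero, taken in free energy, gives a barrier that comes to 20.1 kcal/mol in free energy (low modes after Grimme, 1 atm) above the complex of the two partners.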